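`FC(F)(F)[N+:7](=[O:1])[O-:5].[CH2:8]=[CH2:3]`

As drawn, N7 bears the trifluoromethyl group and two oxygens, O1 and O5. It has a double bond to O1 and a single bond to O5, with a formal plus charge on N7 and a formal minus charge on O5. The other molecule is ethene: C8 and C3 are methylene ends joined by a double bond, each with two hydrogens, so neither carbon differs from the other as drawn. The whole reaction is `FC(F)(F)[N+:7](=[O:1])[O-:5].[CH2:8]=[CH2:3]>>FC(F)(F)[N:7]1[O:1][CH2:8][CH2:3][O:5]1`.

Which atoms meet? O1 binds C8 and O5 binds C3, so each oxygen of the nitro group gains a carbon partner. O1-C8 forms and O5-C3 forms in the same step. Both oxygens stay on N7, and a ring closes through N7, O1, C8, C3 and O5.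

What becomes of the multiple bonds? O1-N7 drops to a single bond, and C8-C3 drops to a single bond. N7-O5 is drawn single on both sides. In the product, N7 carries three single bonds, O1 and O5 each carry two, C8 and C3 each carry four, and no formal charge is left on any atom.

Which groups take no part? The trifluoromethyl group stays on N7 as drawn, with its carbon-fluorine bonds and its bond to N7 the same on both sides. The hydrogens stay on C8 and C3.

What does the path pass through? At the transition state the reacting atoms form a ring of five atoms, running from O1 through N7, O5, C3 and C8 back to O1.

How high is the barrier of this step? Energies are electronic, at B3LYP-D3(BJ)/def2-SVP; the barrier is counted from the complex of the two partners; each number in a solvent rests on single points at the gas-phase geometries and is set against the gas phase; 0.5 kcal/mol or less counts as about the same. The calculation gives the step a barrier of 20.0 kcal/mol in the gas phase. Acetonitrile lowers the barrier by 0.6 kcal/mol in the conductor-like model and lowers it by 1.0 kcal/mol in SMD. Toluene lowers the barrier by 0.3 kcal/mol in the conductor-like model and lowers it by 0.2 kcal/mol in SMD: both count as about the same as in the gas phase. Between the two solvents in the conductor-like model the barrier differs by 0.3 kcal/mol, which counts as about the same.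

By charge is meant the IAO charge. The labelled atoms are O1 and O5 of the nitro group, its nitrogen N7, and the methylene carbons C8 and C3 of ethene; at them O1-C8 and O5-C3 form, O1-N7 and C8-C3 drop to single bonds, and N7-O5 is drawn single on both sides. The labelled atoms bear 0.38 e less charge, whatever its sign, at the transition state than at the reactant end of the path. Of every 100 steps computed alike whose labelled atoms bear over 0.10 e less charge, signs aside, at the transition state, acetonitrile in the conductor-like model lowers the barrier in 31, leaves it about the same in 36 and raises it in 33: this step is one of the 31 with the lower barrier; in SMD acetonitrile lowers this step's barrier.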